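`COC(=O)c1ccc([C@@:2]2(C)[CH:6]=[CH:4][O:9]2)cc1`

A methyl group and a benzene ring sit on C2 in the step drawn as `COC(=O)c1ccc([C@@:2]2(C)[CH:6]=[CH:4][O:9]2)cc1>>COC(=O)c1ccc(/[C:2](C)=[CH:6]\[CH:4]=[O:9])cc1`, and the para position of that benzene ring carries a methyl ester group. As drawn, from left to right, this step is a four-electron ring opening of a 2H-oxete. The reactant is a four-membered ring of three carbon atoms and one oxygen atom, with one double bond in it. C2 is bonded to O9, to C6, to the methyl carbon and to the benzene ring, bears no hydrogen, and is drawn as a stereocentre. C6 and C4 each bear one hydrogen and share the double bond, and O9 bridges C4 and C2. One bond breaks: O9-C2 is lost. O9-C4 rises to a double bond, C6-C2 rises to a double bond, and C4-C6 drops to a single bond. The product is an open-chain unsaturated aldehyde, in which C4 is the aldehyde carbon and carries O9 as its carbonyl oxygen. C2 is no stereocentre in the product, where it stands at one end of a carbon-carbon double bond with the methyl group and the benzene ring as its substituents. That double bond is drawn with the benzene ring and C4 on the same side. A barrier is counted from the reactant at its lowest located minimum; every structure stays as optimised in the gas phase; a solvent model changes the energy alone; the level is B3LYP-D3(BJ)/def2-SVP throughout, and the kind of energy is electronic. For this step a barrier of 21.9 kcal/mol in the gas phase stands beside one of 20.9 kcal/mol in a conductor-like polarizable continuum model of toluene; the shift with the change of medium is -1.0 kcal/mol. Taking the 318 counted steps of the class together, the shift of the barrier has -0.9 kcal/mol as its median and -1.3 kcal/mol to -0.4 kcal/mol as the span of eight in ten; this step, itself counted, lies within that span. Should a further step of the class come up, take 0.9 kcal/mol off the value in the gas phase, and the result estimates that step's barrier in the conductor-like model of toluene, the margin being 0.5 kcal/mol, the span's greatest distance from the median; no error of a continuum model is in that margin, only the spread of the shift; at 0.5 kcal/mol the margin is over half of the median's 0.9 kcal/mol: the rule says which way the barrier shifts rather than how far. Taking this step as the case, 21.9 kcal/mol less 0.9 kcal/mol is 21.0 kcal/mol, and the calculation in the conductor-like model of toluene has 20.9 kcal/mol; the two lie 0.1 kcal/mol apart, inside the margin; had nothing been taken off, 1.0 kcal/mol would lie between the two.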